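`CC(=O)c1ccc([C:4]([CH2:7][B:9](C)C)=[O:5])cc1`

Two carbonyl groups sit on a benzene ring, para to each other, and one of them has a boron group on the carbon next to it. That carbonyl carbon is C4, double-bonded to O5 and attached on one side to the ring and on the other to the methylene carbon C7. C7 carries boron, B9, and B9 bears two methyl groups. The other substituent on the ring is a plain acetyl group. The step as drawn is `CC(=O)c1ccc([C:4]([CH2:7][B:9](C)C)=[O:5])cc1>>CC(=O)c1ccc([C:4](=[CH2:7])[O:5][B:9](C)C)cc1`. The step drawn here, read from left to right, is a 1,3-shift of boron from carbon to oxygen in an alpha-boryl ketone.

Take the left side first. B9 has three carbon neighbours, C7 and the two methyl carbons, and it has no bond to oxygen. O5 is bonded to C4 alone, as a carbonyl oxygen. The four reacting atoms form an open chain, B9 on C7, C7 on C4, C4 on O5, so the boron and the oxygen stand at its two ends. Across the arrow, the B9-O5 bond forms and the B9-C7 bond breaks. C7-C4 rises to a double bond and C4-O5 drops to a single bond. The two methyl groups stay on boron, the two hydrogens stay on C7, and the ring stays on C4. The acetyl group is drawn the same on both sides, with its carbonyl intact. What is new in the product is a methylene end, C7, doubly bonded to C4, and an oxygen, O5, that links C4 to a boron with three neighbours again: O5 and the two methyl carbons.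

On geometries from B3LYP-D3(BJ)/def2-SVP throughout: electronic energies in the gas phase, with barriers from the reactant at its lowest located minimum. This step's barrier is 9.5 kcal/mol at B3LYP-D3(BJ)/def2-SVP and 8.7 kcal/mol at ωB97M-V/def2-TZVP: it moves by -0.8 kcal/mol. In its class, 50 steps computed alike, the same change comes to -1.9 kcal/mol in the median and to between -2.9 kcal/mol and -0.8 kcal/mol in eight of ten: this step lies at the upper edge of that span. Add the class's median to a barrier at B3LYP-D3(BJ)/def2-SVP: in eight of ten or more of these steps the sum lay within 1.1 kcal/mol of the barrier at ωB97M-V/def2-TZVP; on a next step of the class allow for as much. On this step itself 9.5 kcal/mol with the median added gives 7.6 kcal/mol, 1.1 kcal/mol from the 8.7 kcal/mol at ωB97M-V/def2-TZVP: within that allowance; without the median added the miss is 0.8 kcal/mol; this step is itself among the 50 steps counted.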